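The molecule is an amidine-type hydrazone: a central carbon carries an isopropyl group and an amino group and is doubly bonded to a chain of three nitrogen atoms that ends in a second amino group.

`C[CH:9](C)/[C:2](=[N:7]\[NH:6]N)[NH2:4]>>C[CH2:9]C.N/[N:6]=[N:7]/[C-:2]=[NH2+:4]`

Propane leaves, and the remaining fragment is drawn with a formally negative carbon beside a positive iminium nitrogen. C9-H6 forms, while C9-C2 and N6-H6 break. In the computed path, where the path ends, the product molecules lie side by side in one complex.

Reactant end of the path, transition state, product end: in that order, the Wiberg orders (IAO basis, at B3LYP-D3(BJ)/def2-SVP) of the bonds that change, apart from C2-N7, which goes from double to single in the drawing: C9-H6 0.00, 0.40, 0.94; C9-C2 0.98, 0.29, 0.00; N6-H6 0.90, 0.50, 0.01; C2-N4 1.16, 1.35, 1.46; N6-N7 1.02, 1.26, 1.64. C9-C2 ties the isopropyl carbon to the central carbon, and C9-H6 is the new bond from that isopropyl carbon to the hydrogen that sat on the middle nitrogen of the chain; of the bonds that form or break, C9-C2, which breaks, has come furthest at the transition state, 70% of its change in bond order, and C9-H6, which forms, least, 43%.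

In e, and once more in the order reactant end of the path, transition state, product end, the named atoms bear these IAO charges, at B3LYP-D3(BJ)/def2-SVP: N4 -0.49, -0.42, -0.39; C2 0.24, 0.07, -0.03; C9 -0.12, -0.22, -0.22; H6 0.24, 0.19, 0.12; N6 -0.20, -0.11, -0.08; N7 -0.32, -0.19, -0.12. C2 is the central carbon, bonded at the start to the isopropyl group, the amino nitrogen N4 and the imine nitrogen, and on the way to the transition state C2 has become more negative by 0.17 e: the largest such shift among the named atoms. N7 is the imine nitrogen, placed between that carbon and the nitrogen bearing the migrating hydrogen, and among the named atoms N7 has become more positive by 0.13 e on the way to the transition state, more than any other. By the transition state the larger part of the shift in charge on the named atoms has taken place. Reactant end of the path, transition state, product end: in that order, the sum of the listed Wiberg orders of the changing bonds that end at one atom: C2 (C9-C2 and C2-N4): 2.14, 1.64, 1.46, the transition state's neither the lowest nor the highest of the three by as much as 0.10. For the release of propane from the central carbon the calculation gives an 86.1 kcal/mol barrier in electronic energy above the minimum at the reactant end of the path at ωB97M-V/def2-TZVP//B3LYP-D3(BJ)/def2-SVP in the gas phase.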